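What would a forecaster think first, seeing only two structures? The step as drawn is `C[O:1][CH:3]=[C:2]=[CH:7]N>>C[O:1][C@@H:7](N)[C:2]#[CH:3]`. The methoxy oxygen O1 sits on C3 at the left and on C7 at the right, and the amino group stays on C7. C7-O1 forms and C3-O1 breaks. C7-C2 drops to a single bond, and C3-C2 is drawn as a triple bond on the right. The forecaster thought of this as one concerted migration of the oxygen from one end of the allene to the other.

What should such a shift cost? The forecaster pictured O1 bridging C3 and C7 in a ring of four atoms with C2 at the apex. It reasoned that the oxygen would have to reach across a nearly linear carbon chain. That chain should bend strongly, and a suprafacial migration of this type was expected to be electronically unfavourable.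

What might soften this? The forecaster argued that the amino group on C7 would help. It expected the leaving oxygen to carry partial negative charge and the carbon framework to take on positive character. The amine on C7 should delocalize that positive character, and the forecaster reasoned that the arrival of the oxygen at C7 would be favoured. The methoxy oxygen should also be a reasonable migrating group, since it could carry charge in the bridged structure. The forecaster concluded that a zwitterionic structure would get no help from a solvent here. It judged the bending to outweigh the help of the amine.

What should the bridged structure look like? The forecaster reasoned that O1 would bridge two similar terminal carbons. The two ends of the step should be of comparable stability, so the transition state should be central. Both partial carbon-oxygen bonds should come out close in length, with the breaking C3-O1 slightly shorter than the forming C7-O1.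

How does the calculation draw the path? The path has a single stage. The motion that carries O1 across has a single imaginary frequency of 481i cm-1. Of the stretching of the two forming and breaking bonds in the imaginary mode, C3-O1 makes up 65%.

Where does O1 stand on its way across? It sets out with C3-O1 at 1.36 Å at the reactant end of the path. The calculation then has C3-O1 at 1.97 Å at the transition state, and the forecast of 1.95 Å for C3-O1 was 0.02 Å too short, which counts as a hit. On the other side of the oxygen the optimised structure has C7-O1 at 1.86 Å; the forecast of 2.05 Å for C7-O1 was 0.19 Å too long. C7-O1 at the transition state, 1.86 Å, is shorter than C3-O1, 1.97 Å. The path ends with C7-O1 at 1.43 Å at the product end of the path.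

Now the bonding: bond orders are Wiberg bond orders in the IAO basis and charges are IAO charges, at B3LYP-D3(BJ)/def2-SVP. The two carbon-oxygen bonds stand at a bond order of 0.49 for C7-O1 at the transition state and a bond order of 0.38 for C3-O1. The carbon chain carries a bond order of 1.10 for C7-C2 and a bond order of 2.36 for C3-C2.

What do the atoms carry? For O1 the calculation sets a charge of -0.33 e on O1 at the reactant end of the path beside a charge of -0.47 e on O1 at the transition state. For C7 the pairing is a charge of -0.03 e on C7 at the reactant end of the path and a charge of 0.18 e on C7 at the transition state. For C3 it is a charge of 0.04 e on C3 at the reactant end of the path and a charge of -0.03 e on C3 at the transition state.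

How far along the path does the saddle point lie? C7-O1 has made 52% of its change in bond order, and C3-O1 has made 66% of its change in bond order. The two forming and breaking bonds have made 59% of their change in bond order on average, with a synchronicity of 0.88 at the transition state. The blind forecast that the transition state would be central holds: this is a central transition state.

How high is the climb? The energies come with one convention: barriers are counted from the minimum at the reactant end of the path; unless something else is named they are given in electronic energy, in the gas phase, at ωB97M-V/def2-TZVP//B3LYP-D3(BJ)/def2-SVP. Between the two ends of the path the calculation has a 5.5 kcal/mol reaction energy in electronic energy between the minima at the two ends of the path at ωB97M-V/def2-TZVP//B3LYP-D3(BJ)/def2-SVP in the gas phase. At this level the step is more uphill than the forecaster's guess of comparable stability suggested. With the saddle point and the minima on both sides kept as optimised at B3LYP-D3(BJ)/def2-SVP, the barrier in electronic energy above the minimum at the reactant end of the path in the gas phase comes to 66.4 kcal/mol at B3LYP-D3(BJ)/def2-SVP, 70.1 kcal/mol at M06-2X/def2-TZVP and 64.7 kcal/mol at ωB97M-V/def2-TZVP. The blind forecast of 45.0 kcal/mol for the barrier in electronic energy above the minimum at the reactant end of the path at ωB97M-V/def2-TZVP//B3LYP-D3(BJ)/def2-SVP in the gas phase was 19.7 kcal/mol too low.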